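`N#CC[N:2]=[N+:8]=[N-:9].C[C:1]1=[C:6](C)C(=O)OC1=O`

On the azide, N2 carries a methylene that bears a cyano group, N9 at the other end carries no substituent, and N8 stands between them. As drawn, N8 has a formal positive charge and N9 a formal negative charge. On the other partner, C1 and C6 are joined by the double bond of an anhydride ring. That ring holds five atoms: C1, C6, two carbonyl carbons and the ring oxygen. C1 and C6 each carry a methyl group and each is bonded to one of the carbonyl carbons, so the two ends of the double bond are alike as drawn, and neither end has a hydrogen.

The reaction as drawn is `N#CC[N:2]=[N+:8]=[N-:9].C[C:1]1=[C:6](C)C(=O)OC1=O>>C[C@:1]12C(=O)OC(=O)[C@@:6]1(C)[N:9]=[N:8][N:2]2CC#N`.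

Read from left to right, N2 bonds to C1 and N9 bonds to C6, so N2-C1 and N9-C6 form in the same step. In the drawn product, N2, N8, N9, C6 and C1 make up a new five-membered ring, fused to the anhydride ring along C1-C6. C1-C6 drops to a single bond. N2-N8 drops to a single bond as well, which leaves N2 with three single bonds: to N8, to C1 and to the methylene. The formal charges of the azide are absent from the drawn product. C1 and C6 each end with four neighbours, none of them hydrogen. The cyano group, its methylene and both carbonyl groups appear unchanged on the two sides of the arrow.

At the saddle point between the two sides, the reacting atoms form a ring of five atoms. The drawings give connectivity alone, and the height of that saddle point has to come from the calculation.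

Energies are electronic, at B3LYP-D3(BJ)/def2-SVP; the barrier is counted from the complex of the two partners; each number in a solvent rests on single points at the gas-phase geometries and is set against the gas phase; 0.5 kcal/mol or less counts as about the same.

For the addition of N2 and N9 across C1-C6, the calculation gives a barrier of 21.7 kcal/mol in the gas phase.

Acetonitrile lowers the barrier by 1.3 kcal/mol in the conductor-like model and lowers it by 1.6 kcal/mol in SMD.

Toluene lowers the barrier by 0.6 kcal/mol in the conductor-like model and lowers it by 0.8 kcal/mol in SMD.

Of the two solvents in the conductor-like model, acetonitrile gives the lower barrier, by 0.7 kcal/mol.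

Charges are IAO charges.

The labelled atoms are N2, N8 and N9 of the azide and C1 and C6 of the anhydride: at them N2-C1 and N9-C6 form, N2-N8 and C1-C6 drop to single bonds, and N8-N9 is drawn as a double bond on both sides of the arrow.

The labelled atoms bear 0.27 e less charge, whatever its sign, at the transition state than at the reactant end of the path.

Of every 100 steps computed alike whose labelled atoms bear over 0.10 e less charge, signs aside, at the transition state, acetonitrile in the conductor-like model lowers the barrier in 30, leaves it about the same in 35 and raises it in 35: this step is one of the 30 with the lower barrier; in SMD acetonitrile lowers this step's barrier.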